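Bonds to make and break in `[CH2:7]=[S+:1][O-:4].FC(F)(F)[C:9]1=[CH:5]CCC1>>FC(F)(F)[C@@:9]12CCC[C@@H:5]1[O:4][S:1][CH2:7]2`: C7-C9 and O4-C5 are the new bonds, while C7-S1 and C9-C5 each drop to a single bond.

The step drawn here, read from left to right, is a 1,3-dipolar cycloaddition of a sulfine (a thiocarbonyl oxide) to an alkene. The group on the reacting carbon of the ring sits under the dipole's middle atom, and the ring that holds the reacting double bond points away from that atom.

The sulfine is a chain of three atoms. C7 is a methylene end, double-bonded to S1; S1 carries a formal positive charge and a single bond to O4, and O4 carries a formal negative charge. The alkene is a neutral cyclopentene, a five-membered carbon ring with its double bond between C9 and C5. C9 bears the trifluoromethyl group, and C5 bears one hydrogen. On the right stands one neutral molecule, a bicycle of two five-membered rings sharing C9-C5: the carbon ring and a new ring made of C7, S1, O4, C5 and C9. In the new ring, sulfur and oxygen are direct neighbours, and neither carries a formal charge. C7 is now a methylene between S1 and C9. C9 has four carbon neighbours and no hydrogen, counting the trifluoromethyl carbon. C5 has O4, C9, a ring methylene and its hydrogen. Both C9 and C5 are drawn as stereocentres in the product.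

Both levels are run on one set of geometries, from B3LYP-D3(BJ)/def2-SVP; a reaction energy is the difference between the separate, relaxed molecules of the two sides; electronic energies in the gas phase are used throughout. From B3LYP-D3(BJ)/def2-SVP to B3LYP-D3(BJ)/def2-TZVP this step's reaction energy goes from -48.5 kcal/mol to -29.8 kcal/mol; that is a shift of +18.7 kcal/mol. Among the 512 steps counted for this class, the same change of level shifts the reaction energy by +18.3 kcal/mol in the median, by +17.3 kcal/mol to +19.8 kcal/mol in eight of ten; this step, not one of those counted, lies inside that span. For a further step of this class, add 18.3 kcal/mol to the value at B3LYP-D3(BJ)/def2-SVP, and the result estimates its reaction energy at B3LYP-D3(BJ)/def2-TZVP; the margin is 1.5 kcal/mol, as far as that span reaches from the median; the margin is on the shift between the two levels alone, not on how accurate either level is. This step by the rule: -48.5 kcal/mol plus 18.3 kcal/mol comes to -30.2 kcal/mol; the value computed at B3LYP-D3(BJ)/def2-TZVP is -29.8 kcal/mol, a gap of 0.4 kcal/mol, inside the margin.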